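`Fc1ccc([N:7]=[N+:4]=[N-:1])cc1.CO/[CH:6]=[CH:3]/C=O`

Five atoms make up the ring in which the bonds change: N7, N4 and N1 of the azide chain, C3 and C6 of the alkene. The step as drawn runs `Fc1ccc([N:7]=[N+:4]=[N-:1])cc1.CO/[CH:6]=[CH:3]/C=O>>CO[C@@H:6]1[N:7](c2ccc(F)cc2)[N:4]=[N:1][C@H:3]1C=O`. As drawn, from left to right, this step is a 1,3-dipolar cycloaddition of an azide to an alkene. Reading the drawing, N7 carries the fluorophenyl group, C6 the methoxy group and C3 the aldehyde group. Two bonds form, N7-C6 and N1-C3, and the ring closes. C6-C3 drops to a single bond, and N7-N4 drops to a single bond.

Now a sceptic's question: what does "the barrier" of this step refer to? The saddle point is one structure, yet quoting its height calls for answers to several questions. What kind of energy is meant? From which point is the climb counted? Which method supplies the energy of the geometry? A number needs these terms stated beforehand: the level is ωB97M-V/def2-TZVP//B3LYP-D3(BJ)/def2-SVP in the gas phase, the energies are given in electronic energy and a barrier is counted from the separated molecules, unless something else is named. For this step the calculation arrives at a barrier that comes to 20.1 kcal/mol in electronic energy above the separated molecules at ωB97M-V/def2-TZVP//B3LYP-D3(BJ)/def2-SVP in the gas phase.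

Do the two molecules really set out from infinite separation? On meeting they form a complex, a minimum of its own at the reactant end of the path, and that minimum offers a second zero. This second zero yields a barrier that comes to 25.5 kcal/mol in electronic energy above the complex of the two partners at ωB97M-V/def2-TZVP//B3LYP-D3(BJ)/def2-SVP in the gas phase. How far apart do the two zeros lie on the method that produced the geometries? Counted from the complex of the two partners the barrier in electronic energy at B3LYP-D3(BJ)/def2-SVP in the gas phase is 8.1 kcal/mol higher than counted from the separated molecules. Keep basis-set superposition in mind: with a double-zeta basis, partners that sit close use each other's basis functions, so the complex and the saddle point both come out a few kcal/mol too low relative to the separated molecules.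

Next, keep every geometry in place and ask about the method alone. What does each method give for the same saddle point? With the saddle point and the minima on both sides kept as optimised at B3LYP-D3(BJ)/def2-SVP, the barrier in electronic energy above the separated molecules in the gas phase comes to 13.5 kcal/mol at B3LYP-D3(BJ)/def2-SVP, 19.1 kcal/mol at M06-2X/6-311+G(d,p), 16.7 kcal/mol at M06-2X/6-31G(d), 22.8 kcal/mol at ωB97X-D/def2-TZVP and 20.1 kcal/mol at ωB97M-V/def2-TZVP. Each shift against the geometry's own method deserves its own look. Take one pair at a time: in electronic energy in the gas phase, the change from B3LYP-D3(BJ)/def2-SVP to M06-2X/6-31G(d)//B3LYP-D3(BJ)/def2-SVP raises the barrier, counted from the separated molecules, by 3.2 kcal/mol. For the second pair, in electronic energy in the gas phase, the change from B3LYP-D3(BJ)/def2-SVP to M06-2X/6-311+G(d,p)//B3LYP-D3(BJ)/def2-SVP raises the barrier, counted from the separated molecules, by 5.6 kcal/mol. For the third pair, in electronic energy in the gas phase, the change from B3LYP-D3(BJ)/def2-SVP to ωB97X-D/def2-TZVP//B3LYP-D3(BJ)/def2-SVP raises the barrier, counted from the separated molecules, by 9.3 kcal/mol.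

One thing remains to be known: where does the path end? Its end is the five-membered ring of `CO[C@H]1[C@H](C=O)N=NN1c1ccc(F)cc1`. The step shows a -12.0 kcal/mol reaction energy in electronic energy between the minima at the two ends of the path at B3LYP-D3(BJ)/def2-SVP in the gas phase. It also shows a -19.0 kcal/mol reaction energy in electronic energy between the minima at the two ends of the path at ωB97M-V/def2-TZVP//B3LYP-D3(BJ)/def2-SVP in the gas phase.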